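The bonds to be made and broken stand in the labelled reaction `CCC[CH2:1][C:6](=O)[CH:7]=[N+:5]=[N-:2]>>CCC[CH2:1][CH:7]=[C:6]=O.[N:5]#[N:2]`. The step drawn here, read from left to right, is a Wolff rearrangement. C1-C7 forms, and C1-C6 and C7-N5 break. The reactant `CCC[CH2:1][C:6](=O)[CH:7]=[N+:5]=[N-:2]` is a diazo ketone. Its carbon C6 carries the oxygen as a carbonyl group and has two carbon neighbours: C1, the methylene end of an unbranched butyl chain, and C7. C7 bears one hydrogen and the diazo group, in which N5 has a formal positive charge and N2 a formal negative one. C1 passes from C6 to C7, and N5 leaves C7 with N2 as dinitrogen `[N:5]#[N:2]`. C6-C7 rises to a double bond, and N5-N2 rises to a triple bond. The product `CCC[CH2:1][CH:7]=[C:6]=O` is a ketene: C6 stands between C7 and the oxygen, with a double bond to each, and C7 bears the butyl chain and one hydrogen. The geometries are those optimised in the gas phase, and a solvent model enters by single-point energies on them; barriers are heights above the reactant at its lowest located minimum; the barriers told here are electronic energies, all at B3LYP-D3(BJ)/def2-SVP. This step has a barrier of 43.1 kcal/mol in a conductor-like polarizable continuum model of acetonitrile and one of 43.7 kcal/mol in the SMD (solvation model based on density) continuum model of acetonitrile; that makes a shift of +0.6 kcal/mol. In the class as counted, 110 steps, the median shift of the barrier is +0.6 kcal/mol; eight of ten lie between +0.3 kcal/mol and +0.8 kcal/mol; this step belongs to those counted and lies within that span. Where a further step of this class comes in, to get the barrier in the SMD model of acetonitrile, add 0.6 kcal/mol to the one in the conductor-like model of acetonitrile; the margin on that is 0.3 kcal/mol, the span's greatest distance from the median; no error of a continuum model is in that margin, only the spread of the shift. Put to this step, the rule gives 43.1 kcal/mol plus 0.6 kcal/mol, or 43.7 kcal/mol: to the tenth the barrier computed in the SMD model of acetonitrile; the barrier in the conductor-like model of acetonitrile, left as it is, lies 0.6 kcal/mol from the value computed in the SMD model of acetonitrile. On the same geometries the more reliable ωB97M-V/def2-TZVP puts this step's gas-phase barrier 10.3 kcal/mol lower than B3LYP-D3(BJ)/def2-SVP does.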